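A: The forecaster thought of one closed array of atoms at its very first look at the structures. They stand here as drawn: `O=[N+]([O-])c1ccc([C:9]([CH2:5][O:3][CH:6]=[CH2:4])=[CH2:7])cc1>>O=[N+]([O-])c1ccc([C:9](=[CH2:5])[CH2:7][CH2:4][CH:6]=[O:3])cc1`. As drawn, from left to right, this step is a Claisen-type [3,3]-sigmatropic rearrangement of an allyl vinyl or allyl aryl ether, sulfide or amine.

B: Which atoms make up that array?

A: Read the drawing. O3 is bonded to C5 and to C6. C6 is double-bonded to C4, C5 is bonded to C9, and C9 is double-bonded to C7. C9 also carries the benzene ring with the nitro group. C4-C7 forms and O3-C5 breaks, while C6-O3 and C5-C9 each rise to a double bond, and C4-C6 and C9-C7 each drop to a single bond. The six atoms O3, C5, C9, C7, C4 and C6 make up the ring at the transition state, and they lie as a boat.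

B: How does the forecaster get from there to a barrier?

A: The forecaster reasoned that all this bond change should run through one cyclic transition state. It expected a boat to cost extra energy compared with a chair. It reasoned that eclipsing along the ring and poorer overlap at the forming bond would be the source of that cost.

B: And the aryl group on C9?

A: The forecaster judged that the group should matter only modestly. It argued that the central carbon of an allyl unit would bear little charge. So the forecaster expected neither a strong push nor a strong brake from the group. It expected the cost of the boat to show clearly in the barrier.

B: What about the two bonds at the saddle point?

A: The forecaster expected C4-C7 to be long and loose, a little longer in a boat than in a chair. It expected O3-C5 to be stretched well past a normal single bond and still unbroken.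

B: And the overall look of the transition state?

A: The forecaster reasoned that making and breaking should be roughly equally advanced. It thought that aryl conjugation with the new C5-C9 double bond would give only a slight pull toward the reactant side. The forecaster concluded that the transition state would be central.

B: Now the calculation. Start with the forming bond.

A: The product has C4-C7 measuring 1.54 Å at the product end of the path. The optimised structure of the saddle point has C4-C7 measuring 2.35 Å at the transition state. The forecast of 2.32 Å for C4-C7 came out 0.03 Å too short, which counts as a hit.

B: And the breaking bond?

A: The reactant has O3-C5 measuring 1.41 Å at the reactant end of the path. The calculation then has O3-C5 measuring 1.93 Å at the transition state. The forecast of 1.96 Å for O3-C5 came out 0.03 Å too long, which counts as a hit.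

B: Let us turn to energies.

A: Unless something else is named, an energy here is an electronic energy with zero-point energy at PBE0-D3(BJ)/def2-TZVP on geometries from B3LYP-D3(BJ)/def2-SVP in the gas phase and a barrier is counted from the minimum at the reactant end of the path. The step as a whole comes out with a -17.3 kcal/mol reaction energy between the minima at the two ends of the path, in electronic energy with zero-point energy at PBE0-D3(BJ)/def2-TZVP//B3LYP-D3(BJ)/def2-SVP in the gas phase.

B: How high is the climb?

A: The calculation gives a barrier of 29.3 kcal/mol above the minimum at the reactant end of the path, in electronic energy with zero-point energy at PBE0-D3(BJ)/def2-TZVP//B3LYP-D3(BJ)/def2-SVP in the gas phase. The blind forecast of 31.5 kcal/mol for the barrier in electronic energy with zero-point energy above the minimum at the reactant end of the path at PBE0-D3(BJ)/def2-TZVP//B3LYP-D3(BJ)/def2-SVP in the gas phase came out 2.2 kcal/mol too high. For what comes next, bond orders are Wiberg bond orders in the IAO basis and charges are IAO charges, at B3LYP-D3(BJ)/def2-SVP.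

B: Then how far have the bonds come?

A: The forming and breaking bonds show C4-C7 with a bond order of 0.33 at the transition state and O3-C5 with a bond order of 0.43. The vinyl side of the ring has C6-O3 with a bond order of 1.40 and C4-C6 with a bond order of 1.51. The allyl side has C5-C9 with a bond order of 1.35 and C9-C7 with a bond order of 1.47.

B: What do the charges on the reacting atoms do?

A: The oxygen and its old partner carry -0.33 e on O3 at the reactant end of the path and -0.04 e on C5. The same two atoms then carry -0.42 e on O3 at the transition state and -0.12 e on C5. The partners in the new bond carry -0.40 e on C4 at the reactant end of the path and -0.29 e on C7. Those two then carry -0.33 e on C4 at the transition state and -0.21 e on C7.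

B: Put the bond changes on a common scale.

A: C4-C7 stands at 33% of its change in bond order, and O3-C5 stands at 55% of its change in bond order. On average the two forming and breaking bonds stand at 44% of their change in bond order. At the transition state, O3-C5 is further along than C4-C7. Making and breaking are thus less evenly advanced than the forecaster expected. Along the path the bonds change in one stage. The blind forecast that the transition state would be central holds: the saddle point is central.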